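I start with the drawing: `[Cl:4][c:5]1c2c(n(CCC)ccc2cc(c1)N1CCNCC1)=O.c1[c:9](ccc(c1)F)[O-:8]>>c1(c[c:5]([O:8][c:9]2ccc(F)cc2)c2c(n(CCC)ccc2c1)=O)N1CCNCC1.[Cl-:4]`. My eye goes to C5. It bears Cl4 and stands in a six-membered ring of the fused core. One neighbour of C5 is a ring-fusion carbon, and that carbon carries the ring carbonyl group. The other neighbour is a ring carbon with one hydrogen, and beyond it comes the carbon that bears the saturated ring with two nitrogens. O8 carries the formal negative charge of the 4-fluorophenoxide. It is bonded to C9, and fluorine sits on the ring carbon opposite C9. As drawn, C5-O8 forms and C5-Cl4 breaks. In the product, O8 joins C5 and C9, and Cl4 stands alone as the chloride anion.

The step is an attack of an anion on an aromatic carbon that carries a halogen.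

How high is the climb to the saddle point? Which number do I mean by the barrier? Does it change with the kind of energy? Does it change with the zero?

I need a convention: gas-phase electronic energy is meant, measured from the separated molecules, if nothing else is said. A neural network potential named OrbMol v2 provided the energies and coordinates.

I begin with the bare kind of energy. The calculation finds a 4.3 kcal/mol barrier, in electronic energy, above the separated molecules. The path began from one initial conformer.

Next I turn to free energy. In the treatment of low modes after Grimme, each vibration's entropy lies between that of a harmonic oscillator and that of a free rotor, the softer the vibration the closer to the rotor, while zero-point energy and enthalpy stay harmonic. With that treatment in place, the barrier measured from the separate molecules goes up by 13.1 kcal/mol when free energy (low modes treated after Grimme, at 298 K and 1 atm) takes the place of electronic energy. I now have a 17.4 kcal/mol barrier, in free energy, above the separated molecules.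

Now the zero of the count. Two partners offer two zeros, and I have used one of them so far. I go back to the bare kind of energy for the other: the electronic barrier is 11.9 kcal/mol higher from the partners' complex than from the separated molecules. I write that count down as a 16.2 kcal/mol barrier, in electronic energy, above the complex of the two partners. For free energy I write down a 16.2 kcal/mol barrier, in free energy, above the complex of both partners.

Where does the step lead? It has a -25.6 kcal/mol reaction energy, in electronic energy, between the minima at either end, where the products stay together as one complex (a count from the complex of the reactants, not from the separated molecules). The potential imitates ωB97M-V/def2-TZVPD. The energy of the saddle point was lowered by three tenths of a kcal/mol, a shift fitted to DFT on steps of this kind.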